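`[H]/N=[C:8](/[N:6](N)[C:4]#N)[CH3:9]`

Study notes on this fragmentation. Bonds to make and break here: C9-C4 forms, C9-C8 breaks, N6-C4 breaks. The reaction as drawn is `[H]/N=[C:8](/[N:6](N)[C:4]#N)[CH3:9]>>N#[C:4][CH3:9].N=[C:8]=[N:6]N`.

Reading the left side: C8 carries three groups, namely the imine nitrogen with its hydrogen, the methyl carbon C9, and N6. N6 in turn carries an amino nitrogen and C4, the carbon of the cyano group. On the right side there are two molecules. C4 now carries C9 in `[CH3:9][C:4]#N`, and its cyano group is intact. C8 stands between its imine nitrogen and N6 in `N=[C:8]=[N:6]N`, with two double bonds at C8, and the amino nitrogen stays on N6. Drawn, N6-C8 is a single bond on the left and a double bond on the right. So the methyl group moves from C8 to C4, and the cyano carbon leaves N6. The hydrogen on the imine nitrogen stays where it is, and no bond to it appears among those that change. In the calculation, C9, C4, N6 and C8 form a ring of four atoms at the transition state. The atoms to keep in view are these four.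

Two things are open, and I take them along the path. Convention for these notes: what follows is electronic energy at B3LYP-D3(BJ)/def2-SVP in the gas phase wherever nothing else is named, with each barrier counted from the minimum at the reactant end of the path. Also, by bond order is meant the Wiberg bond order in the IAO basis, by charge the IAO charge.

Where does the transition state lie? The transition state comes at 43% of the stretch of the path in which the bonds change. The bonds to watch there are C9-C4, C9-C8 and N6-C4. At 43% of the stretch of the path in which the bonds change the electronic energy at B3LYP-D3(BJ)/def2-SVP in the gas phase is 93.5 kcal/mol above the minimum at the reactant end of the path, with C9-C4 at 1.85 Å (bond order 0.56), C9-C8 at 2.24 Å (0.23), N6-C4 at 1.43 Å (0.91). For the climb itself there is a barrier in electronic energy above the minimum at the reactant end of the path at B3LYP-D3(BJ)/def2-SVP in the gas phase that comes to 93.5 kcal/mol, and beside it stands a barrier in electronic energy above the minimum at the reactant end of the path at ωB97M-V/def2-TZVP//B3LYP-D3(BJ)/def2-SVP in the gas phase that comes to 99.1 kcal/mol.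

Which of the changing bonds has come furthest at the transition state? At the transition state, C9-C8 is further along than C9-C4, and C9-C4 is further along than N6-C4 at the transition state. How far have the three forming and breaking bonds come on average? The three forming and breaking bonds have made 50% of their change in bond order at the transition state, on average: by that measure (under 40% early, over 60% late) it is central; where it lies on the way, in per cent of the stretch, is another measure.

Do C9-C8 and N6-C4 change together or one after the other? Along the path C9-C8 changes before N6-C4. In numbers, C9-C8 reaches half of its change at 30% of the stretch of the path in which the bonds change, and N6-C4 reaches half of its change at 66% of that stretch. Along the path the bonds change in one stage.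

Then the same three bonds again: C9-C4, C9-C8 and N6-C4. At 99% of the stretch of the path in which the bonds change the electronic energy at B3LYP-D3(BJ)/def2-SVP in the gas phase is 28.6 kcal/mol above the minimum at the reactant end of the path, with C9-C4 at 1.47 Å (bond order 1.06), C9-C8 at 2.79 Å (0.00), N6-C4 at 2.08 Å (0.15). The point at 99% of that stretch is not the path's end: its energy stands 23.6 kcal/mol above the minimum at the product end of the path. The calculation has a reaction energy in electronic energy between the minima at the two ends of the path at B3LYP-D3(BJ)/def2-SVP in the gas phase that comes to 5.0 kcal/mol.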